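The reactant `CC#[C:7][CH2:2][N:8](O)[CH:3]=O` is a small chain built around one nitrogen. N8 carries three groups: a hydroxyl group, the formyl carbon C3 and the methylene carbon C2. C2 is bonded to C7, and C7 is one end of a carbon-carbon triple bond whose other end bears a methyl group. The step gives two molecules, `[CH2:2]=[N:8]O` and `CC#[C:7][CH:3]=O`. In the first, the hydroxyl group is still on N8, and N8 is now doubly bonded to C2. In the second, the formyl group sits directly on C7, and the triple bond and its methyl group are as they were. Three bonds have to be settled: C3-C7 forms, C2-C7 breaks and N8-C3 breaks. C2-N8 rises to a double bond. The reacting atoms C3, N8, C2 and C7 form a ring of four atoms at the transition state.

What could be expected from these structures alone? The forecaster reasoned that a shift through four centers was strongly disfavored. It reasoned that the formyl carbon would have to sit almost on top of an alkyne carbon that could not bend easily. It thought the hydroxyl on nitrogen would do little to help. It expected no six-center loop to be available.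

The forecaster then turned to the timing of the bonds. It reasoned that the gain of C3-C7 and the loss of N8-C3 were the two ends of a single acyl transfer through one tight center. It expected these two bonds to change together, with neither clearly leading. The forecaster thought that the cleavage of C2-C7 could lag. It reasoned that this cleavage would be a downhill relaxation once the formyl group had largely swung onto C7. The forecaster concluded that the path would run in two stages through one saddle. The forecaster judged that the transition state should sit midway between reactant and product because bonds would be both forming and breaking substantially.

Two conventions apply from here on. Barriers are counted from the minimum at the reactant end of the path; unless something else is named they are given in electronic energy, in the gas phase, at B3LYP-D3(BJ)/def2-SVP. Also, by bond order is meant the Wiberg bond order in the IAO basis.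

Where on the path does the saddle point stand? The transition state lies at 58% of the stretch of the path in which the bonds change. The blind forecast that the transition state would be central holds: judged by how far the bond changes have come, the transition state is central.

What does the molecule look like there? The bonds to read are C3-C7, C2-C7 and N8-C3. At 58% of the stretch of the path in which the bonds change the electronic energy at B3LYP-D3(BJ)/def2-SVP in the gas phase is 81.5 kcal/mol above the minimum at the reactant end of the path, with C3-C7 at 1.68 Å (bond order 0.67), C2-C7 at 1.77 Å (0.58), N8-C3 at 1.87 Å (0.48). Of the two bonds at C7, which has come further? At the transition state, C3-C7 is further along than C2-C7.

How high is the saddle point? The climb comes out as an 81.5 kcal/mol barrier in electronic energy above the minimum at the reactant end of the path at B3LYP-D3(BJ)/def2-SVP in the gas phase. Beside it stands an 84.1 kcal/mol barrier in electronic energy above the minimum at the reactant end of the path at ωB97M-V/def2-TZVP//B3LYP-D3(BJ)/def2-SVP in the gas phase. On the height, the blind forecast of 55.0 kcal/mol for the barrier in electronic energy above the minimum at the reactant end of the path at B3LYP-D3(BJ)/def2-SVP in the gas phase came out 26.5 kcal/mol too low.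

What of the timing of C3-C7 and N8-C3 along the path? C3-C7 reaches half of its change at 52% of the stretch of the path in which the bonds change, and N8-C3 reaches half of its change at 52% of that stretch. The blind forecast that the two bonds would change together along the path is left without a verdict here.

The bond between the methylene carbon and the alkyne carbon remains to be placed. C2-C7 reaches half of its change at 60% of the stretch of the path in which the bonds change.

Next, the shape of the whole path. The blind forecast that the path would run in two stages does not hold: the path has a single stage.

Beyond the saddle point, the eye goes back to the three bonds at the ring. At 98% of the stretch of the path in which the bonds change the electronic energy at B3LYP-D3(BJ)/def2-SVP in the gas phase is 43.8 kcal/mol above the minimum at the reactant end of the path, with C3-C7 at 1.47 Å (bond order 1.01), C2-C7 at 2.35 Å (0.07), N8-C3 at 2.34 Å (0.05). The point at 98% of that stretch is not the path's end: its energy stands 19.8 kcal/mol above the minimum at the product end of the path. The calculation gives a reaction energy in electronic energy between the minima at the two ends of the path at B3LYP-D3(BJ)/def2-SVP in the gas phase that comes to 24.0 kcal/mol.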